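In `O=[C:9]=[C:8](Cl)Cl.C1COC(C[C:1]#[CH:3])O1>>O=[C:9]1[C:8](Cl)(Cl)[CH:3]=[C:1]1CC1OCCO1`, does the transition state build its two new carbon-carbon bonds evenly, and how high is the barrier to it? As drawn, from left to right, this step is a [2+2] cycloaddition of a ketene with an alkyne to a cyclobutenone. Partner A is `O=[C:9]=[C:8](Cl)Cl`, which bears C8 and C9, and partner B is `[CH:3]#[C:1]CC1OCCO1`, which bears C1 and C3.

Start from the drawn atoms. C9 is the carbonyl carbon of partner A, doubly bonded to oxygen and to C8, and C8 carries two chlorine atoms. In partner B, C1 and C3 are the two alkyne carbons: C3 is the terminal one and bears hydrogen, while C1 bears a methylene group. That methylene group leads to a five-membered ring holding two oxygen atoms. Two bonds form, C8-C3 and C9-C1. The product holds a four-membered ring with a carbonyl group in it. As drawn, C8-C9 drops to a single bond, and C1-C3 goes from a triple to a double bond. Do the two new bonds advance at one pace? Which partner supplies electrons? What does each partner pay to reach its new shape?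

The optimised saddle point, with a single imaginary frequency of 118i cm-1, shows lengths of 2.76 Å for C8-C3 and 1.72 Å for C9-C1 at the transition state. By bond order is meant the Wiberg bond order in the IAO basis, by charge the IAO charge, at B3LYP-D3(BJ)/def2-SVP. At the transition state, C9-C1 is further along than C8-C3. Here C9-C1 has made 56% of its change in bond order at the transition state, while C8-C3 has made 15% of its change in bond order. Of the stretching of the two forming bonds in the imaginary mode, C9-C1 makes up 96%. This is an early transition state, and on average the two forming bonds stand at 36% of their change in bond order at the transition state.

Now the electrons. The frontier orbitals offer two routes, and the gap from the HOMO of partner B to the LUMO of partner A at B3LYP-D3(BJ)/def2-SVP, 4.4 eV, is smaller than the gap from the HOMO of partner A to the LUMO of partner B at B3LYP-D3(BJ)/def2-SVP, 7.6 eV. Counting charge, partner B has given up 0.27 e of charge at the transition state, and partner A has taken up 0.27 e of charge at the transition state.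

Next comes the cost of bending each partner. The setting, unless another is named: electronic energy, ωB97M-V/def2-TZVP//B3LYP-D3(BJ)/def2-SVP, the gas phase, with a barrier measured from the complex of the two partners. For the two partners, the electronic distortion energy of partner B at B3LYP-D3(BJ)/def2-SVP in the gas phase, 8.0 kcal/mol, is smaller than that of partner A, 28.9 kcal/mol. Against that stands an electronic interaction energy of -24.0 kcal/mol between the two distorted partners at the transition state at B3LYP-D3(BJ)/def2-SVP in the gas phase.

How high is the barrier, then? The calculation gives a barrier of 21.7 kcal/mol above the complex of the two partners, in electronic energy at ωB97M-V/def2-TZVP//B3LYP-D3(BJ)/def2-SVP in the gas phase. Where does the step end? The path closes with a -54.2 kcal/mol reaction energy between the minima at the two ends of the path, in electronic energy at ωB97M-V/def2-TZVP//B3LYP-D3(BJ)/def2-SVP in the gas phase.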